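`C[C@:9]12C[C@@H](CC#N)[C@H:8]([N:1]=[N:2]1)[N:7]=[N:4]2`

C9 carries a methyl group and is also joined to a ring methylene, N2 and N4, which leaves it with no hydrogen. C8 carries one hydrogen and is also joined to N1, N7 and the ring carbon that bears the cyanomethyl group. That ring carbon stands next to C8, and the methylene links it to C9. C8 and C9 are therefore bridgeheads with three bridges between them: N1 and N2 form one azo bridge, N7 and N4 form a second, and the two saturated carbons form the third. The step as drawn is `C[C@:9]12C[C@@H](CC#N)[C@H:8]([N:1]=[N:2]1)[N:7]=[N:4]2>>C[C:9]1=[N:2][N:1]=[CH:8][C@H](CC#N)C1.[N:7]#[N:4]`.

The step drawn here, read from left to right, is a retro-Diels-Alder loss of dinitrogen from the bicyclic adduct of an azine and an alkene.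

Which bonds have to change? The drawing answers this on its own. C9-N4 and N7-C8 break, and N4 and N7 leave as dinitrogen. N4-N7 is drawn double in the bicycle and triple in the dinitrogen. C9-N2 rises to a double bond, C8-N1 rises to a double bond, and N1-N2 drops to a single bond. The organic product is a ring of six atoms. The methyl group and the cyanomethyl group both appear in it unchanged. C8 and C9 carry stereo marks in the bicycle and lose them in the ring, whereas the carbon with the cyanomethyl group keeps its mark.

What can be foreseen from these structures alone? The forecaster expected one passage through a single transition state, with no intermediate on the way. It reasoned that the release of dinitrogen would supply a very large driving force. The forecaster argued that the opening of the bicycle to a ring would add to that force. Such a force should place the transition state early and keep the barrier small. The forecaster judged the cyanomethyl group too remote to change the electronic picture. The methyl group was thought to matter slightly. The forecaster reasoned that the quaternary C9 would have a slightly weaker bond to N4 than C8 would have to N7, so C9-N4 should lead by a small margin.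

Now the path itself, from the reactant end onward. In what comes, energies are given in electronic energy at B3LYP-D3(BJ)/def2-SVP in the gas phase, unless something else is named, and a barrier is counted from the minimum at the reactant end of the path. Also, the charges are IAO charges and the bond orders are of Wiberg's kind, in the IAO basis.

What is there to look at on the climb? The pair of breaking bonds is the place to watch, so here is a point on the way up. 26% into the stretch of the path in which the bonds change, the electronic energy at B3LYP-D3(BJ)/def2-SVP in the gas phase stands at 9.5 kcal/mol above the minimum at the reactant end of the path; C9-N4 is 1.79 Å long (bond order 0.60), N7-C8 is 1.75 Å long (0.64).

How high is the top of the climb? At the saddle point the calculation finds a barrier of 9.8 kcal/mol in electronic energy above the minimum at the reactant end of the path at B3LYP-D3(BJ)/def2-SVP in the gas phase. Right beside it stands a barrier of 12.9 kcal/mol in electronic energy above the minimum at the reactant end of the path at ωB97M-V/def2-TZVP//B3LYP-D3(BJ)/def2-SVP in the gas phase. The blind forecast of 10.0 kcal/mol for the barrier in electronic energy above the minimum at the reactant end of the path at B3LYP-D3(BJ)/def2-SVP in the gas phase lies 0.2 kcal/mol over the calculated value and counts as a hit.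

Where along the stretch does that top lie? The transition state lies at 30% of the stretch of the path in which the bonds change. For the place of the saddle point, the blind forecast that the transition state would be early does not hold: judged by how far the bond changes have come, the transition state is central.

Do the two breaking bonds part one after the other, or in one motion? Each bond has its own midpoint to compare. C9-N4 is half changed at 34% of the stretch of the path in which the bonds change. Next, N7-C8 is half changed at 36% of that stretch. At the saddle point itself, C9-N4 and N7-C8 are about equally far along at the transition state. On the sequence of the two breaks: the blind forecast that C9-N4 would change before N7-C8 along the path does not hold: along the path C9-N4 and N7-C8 change together. The forecast that the path would run in one stage holds: along the path the bonds change in one stage.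

What remains of the two breaking bonds past the top? The same pair is worth one more look, now at the last point of the stretch. 98% into the stretch of the path in which the bonds change, the electronic energy at B3LYP-D3(BJ)/def2-SVP in the gas phase stands at 18.9 kcal/mol below the minimum at the reactant end of the path; C9-N4 is 2.44 Å long (bond order 0.05), N7-C8 is 2.46 Å long (0.06). The point at 98% of that stretch is not the path's end: its energy stands 16.6 kcal/mol above the minimum at the product end of the path. The step has a -35.5 kcal/mol reaction energy in electronic energy between the minima at the two ends of the path at B3LYP-D3(BJ)/def2-SVP in the gas phase.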